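On seeing the structures, the forecaster pictured an acyl shift in which the acetyl carbon bridges the two ends of a three-carbon unit. The drawn reaction is `C=[C:8]([C:7](C)=O)/[CH:2]=[CH:9]\O>>C=[C:8]=[CH:2][C@H:9](O)[C:7](C)=O`. In the reactant `C=[C:8]([C:7](C)=O)/[CH:2]=[CH:9]\O` the acetyl group is bonded through C7 to C8, and C9 bears the hydroxyl group. In the product `C=[C:8]=[CH:2][C@H:9](O)[C:7](C)=O` the acetyl group stands on C9. Between the two pictures C7-C9 forms and C7-C8 breaks. The atoms C7, C8, C2 and C9 make up a ring of four atoms at the saddle point.

The forecaster mistakenly reasoned that the hydroxyl group would push electron density toward C9 and make it a nucleophilic terminus, though the nucleophilic carbon of this enol is in fact C2. On that mistaken premise, it reasoned that the carbonyl carbon would take up this density as the new bond forms. The forecaster thought that this polar character should bring the barrier below that of a purely hydrocarbon shift of the same kind. The forecaster argued that the distance between the two termini and the loss of conjugation would work against this. The forecaster judged that the overall change would be roughly thermoneutral to mildly uphill, so that the transition state should be central. The forecaster expected the breaking bond to be the shorter of the two partial bonds, because it thought the carbonyl carbon would still be gripped by its original partner while a weaker contact develops.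

The geometry comes before the energies. The calculation gives lengths of 1.96 Å for C7-C9 and 1.94 Å for C7-C8 at the transition state. For what follows, by bond order is meant the Wiberg bond order in the IAO basis, by charge the IAO charge, at B3LYP-D3(BJ)/def2-SVP on the data set's geometries. The calculation gives a C7-C9 bond order of 0.47 at the transition state and a C7-C8 bond order of 0.45. On how far each has changed: C7-C9 has made 50% of its change in bond order, and C7-C8 has made 54% of its change in bond order. The two neighbouring bonds of the ring show a C8-C2 bond order of 1.33 and a C9-C2 bond order of 1.17. The calculation also gives a synchronicity of 0.96 at the transition state. The charges at the acetyl carbon and at the carbon that receives it are 0.35 e on C7 at the transition state and 0.02 e on C9.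

The next question is how high the saddle point stands. As a convention, energies are given in electronic energy at B3LYP-D3/TZVP in the gas phase, unless something else is named, and a barrier is counted from the reactant as the data set optimised it on its own. The RGD1 data set reports no path followed from this saddle point at a DFT level; it assigned the saddle point to this reaction with a trained classifier; the energies, at B3LYP-D3/TZVP, are the set's own, and the bond orders and charges are ours, at B3LYP-D3(BJ)/def2-SVP on the set's geometries. The calculation gives a 78.1 kcal/mol barrier in electronic energy at B3LYP-D3/TZVP in the gas phase (above the reactant as the data set optimised it on its own). For the two sides it gives a reaction energy in electronic energy at B3LYP-D3/TZVP in the gas phase (between the molecules of the two sides, each as the data set optimised it on its own) that comes to 16.4 kcal/mol. At this level the reaction is further uphill than the forecaster guessed. The back reaction has a 61.7 kcal/mol reverse barrier in electronic energy at B3LYP-D3/TZVP in the gas phase (above the product as the data set optimised it on its own).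

The verdicts come item by item. On the position of the transition state: the blind forecast that the transition state would be central holds: this is a central transition state. On the breaking bond: the blind forecast of 2.05 Å for C7-C8 at the transition state came out 0.11 Å too long, which counts as a hit. On the forming bond: the forecast of 2.20 Å for C7-C9 came out 0.24 Å too long. On the barrier: the blind forecast of 32.0 kcal/mol for the barrier in electronic energy at B3LYP-D3/TZVP in the gas phase (above the reactant as the data set optimised it on its own) came out 46.1 kcal/mol too low.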